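The bonds at stake stand in `C[C:8]([C-:6](C#N)[N+:9](c1ccoc1)=[CH2:1])=[O:3]>>C[C:8]1=[C:6](C#N)[N:9](c2ccoc2)[CH2:1][O:3]1`: C1-O3 is the new bond, C8-O3 drops to a single bond, N9-C1 drops to a single bond, and C6-C8 rises to a double bond. No bond breaks outright: the atoms stay linked as they were, and one link is added. The step drawn here, read from left to right, is a ring closure of an acyl azomethine ylide to a 4-oxazoline. The methyl group stays on C8 and the cyano group on C6. The product carries a ring of five members.

How high is the saddle point between these two minima? Does that height change with the kind of energy quoted, with the method, or with the medium? And where does the step end?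

The opening question needs a convention. The setting, unless another is named: electronic energy, ωB97M-V/def2-TZVP//B3LYP-D3(BJ)/def2-SVP, the gas phase, with a barrier measured from the reactant at its lowest located minimum. The closure of the ring then costs a barrier of 4.7 kcal/mol in electronic energy above the reactant at its lowest located minimum at ωB97M-V/def2-TZVP//B3LYP-D3(BJ)/def2-SVP in the gas phase.

What becomes of that height once vibrations count? The ladder of kinds starts at a barrier of 4.8 kcal/mol in electronic energy with zero-point energy above the reactant at its lowest located minimum at ωB97M-V/def2-TZVP//B3LYP-D3(BJ)/def2-SVP in the gas phase. Thermal terms bring a barrier of 4.3 kcal/mol in enthalpy above the reactant at its lowest located minimum at ωB97M-V/def2-TZVP//B3LYP-D3(BJ)/def2-SVP in the gas phase. The free energy of activation is the difference in Gibbs free energy between the saddle point and the reactant at a given temperature and standard state. For this saddle point the calculation gives a barrier of 5.6 kcal/mol in free energy (harmonic, 1 atm) above the reactant at its lowest located minimum at ωB97M-V/def2-TZVP//B3LYP-D3(BJ)/def2-SVP in the gas phase. The treatment of low modes enters with a barrier of 5.3 kcal/mol in free energy (low modes after Grimme, 1 atm) above the reactant at its lowest located minimum at ωB97M-V/def2-TZVP//B3LYP-D3(BJ)/def2-SVP in the gas phase. The standard state enters with a barrier of 5.6 kcal/mol in free energy (harmonic, 1 M) above the reactant at its lowest located minimum at ωB97M-V/def2-TZVP//B3LYP-D3(BJ)/def2-SVP in the gas phase, and with both changes in place there stands a barrier of 5.3 kcal/mol in free energy (low modes after Grimme, 1 M) above the reactant at its lowest located minimum at ωB97M-V/def2-TZVP//B3LYP-D3(BJ)/def2-SVP in the gas phase.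

The level of the geometries offers the same comparison in the form of shifts. At B3LYP-D3(BJ)/def2-SVP in the gas phase, electronic energy with zero-point energy in place of electronic energy moves the barrier, counted from the reactant at its lowest located minimum, by 0.1 kcal/mol: the two values count as about the same. At B3LYP-D3(BJ)/def2-SVP in the gas phase, enthalpy in place of electronic energy moves the barrier, counted from the reactant at its lowest located minimum, by 0.4 kcal/mol: the two values count as about the same. At B3LYP-D3(BJ)/def2-SVP in the gas phase, free energy (harmonic, 1 atm) in place of electronic energy moves the barrier, counted from the reactant at its lowest located minimum, by 0.9 kcal/mol: the two values count as about the same.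

What do other methods make of the same structures? One set of structures, the saddle point and the minima on both sides as optimised at B3LYP-D3(BJ)/def2-SVP, gives a barrier in electronic energy above the reactant at its lowest located minimum in the gas phase of 6.0 kcal/mol at B3LYP-D3(BJ)/def2-SVP, 7.0 kcal/mol at M06-2X/6-311+G(d,p), 6.7 kcal/mol at M06-2X/def2-TZVP, 4.9 kcal/mol at PBE0-D3(BJ)/def2-SVP and 4.7 kcal/mol at ωB97M-V/def2-TZVP. Each alternative can now be set against the level that made the geometries. With B3LYP-D3(BJ)/def2-SVP as the reference, M06-2X/6-311+G(d,p)//B3LYP-D3(BJ)/def2-SVP moves the barrier, counted from the reactant at its lowest located minimum, by no more than 1.0 kcal/mol, in electronic energy in the gas phase: the two values count as about the same. With B3LYP-D3(BJ)/def2-SVP as the reference, M06-2X/def2-TZVP//B3LYP-D3(BJ)/def2-SVP moves the barrier, counted from the reactant at its lowest located minimum, by no more than 0.7 kcal/mol, in electronic energy in the gas phase: the two values count as about the same. With B3LYP-D3(BJ)/def2-SVP as the reference, PBE0-D3(BJ)/def2-SVP//B3LYP-D3(BJ)/def2-SVP gives a barrier, counted from the reactant at its lowest located minimum, that is 1.1 kcal/mol lower, in electronic energy in the gas phase.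

What does a surrounding medium do to the saddle point? The calculation has four such comparisons. Going from the gas phase to a conductor-like polarizable continuum model of acetonitrile at B3LYP-D3(BJ)/def2-SVP, in electronic energy, moves the barrier, counted from the reactant at its lowest located minimum, by 0.3 kcal/mol: the two values count as about the same. Going from the gas phase to the SMD (solvation model based on density) continuum model of acetonitrile at B3LYP-D3(BJ)/def2-SVP, in electronic energy, moves the barrier, counted from the reactant at its lowest located minimum, by 0.5 kcal/mol: the two values count as about the same. Going from the gas phase to a conductor-like polarizable continuum model of toluene at B3LYP-D3(BJ)/def2-SVP, in electronic energy, moves the barrier, counted from the reactant at its lowest located minimum, by 0.1 kcal/mol: the two values count as about the same. Going from the gas phase to the SMD (solvation model based on density) continuum model of toluene at B3LYP-D3(BJ)/def2-SVP, in electronic energy, moves the barrier, counted from the reactant at its lowest located minimum, by 0.4 kcal/mol: the two values count as about the same.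

And where does the step lead, once the ring has closed? The closure has a -14.7 kcal/mol reaction energy in electronic energy between the minima at the two ends of the path at ωB97M-V/def2-TZVP//B3LYP-D3(BJ)/def2-SVP in the gas phase. The step shows a -8.7 kcal/mol reaction energy in electronic energy between the minima at the two ends of the path at B3LYP-D3(BJ)/def2-SVP in the gas phase.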